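Looking at `CC(=O)O[B:5](OC(C)=O)[CH2:3][C:4](C)=[O:8]>>CC(=O)O[B:5](OC(C)=O)[O:8][C:4](C)=[CH2:3]`, which bonds have to be made and broken here, and how high is the barrier?

One bond forms and one breaks: B5-O8 forms and B5-C3 breaks. As drawn, from left to right, this step is a 1,3-shift of boron from carbon to oxygen in an alpha-boryl ketone.

Start with the reactant. B5 is bonded to three atoms: C3 and one oxygen from each of two acetate groups. Neither acetate group carries a labelled atom, and both stand on B5 unchanged on the two sides of the arrow. C3 is a methylene carbon with two hydrogens, and it links B5 to C4. C4 is the carbonyl carbon of the ketone; it bears a methyl group and its double bond to O8. So the four reacting atoms form a chain, B5, C3, C4, O8, with boron at one end and the carbonyl oxygen at the other. O8 has C4 as its one neighbour, and neither molecule carries a formal charge.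

As drawn, B5 leaves C3 and attaches to O8, the other end of that chain. The two bonds between those ends change their order as well: C3-C4 rises to a double bond and C4-O8 drops to a single bond. The methyl group on C4 takes no part in these changes.

What is new in the product is the boron-oxygen link at O8 and the carbon-carbon double bond: O8 now bridges B5 and C4, and C3 is a terminal methylene. B5 still has three neighbours, all of them oxygen atoms.

On geometries from B3LYP-D3(BJ)/def2-SVP throughout: electronic energies in the gas phase, with barriers from the reactant at its lowest located minimum. 15.4 kcal/mol at B3LYP-D3(BJ)/def2-SVP, 17.2 kcal/mol at B3LYP-D3(BJ)/def2-TZVP: this step's barrier moves by +1.8 kcal/mol between the two. Over 41 steps of the class, computed alike, that change has a median of +1.4 kcal/mol; its middle eight tenths run from +0.7 kcal/mol to +1.7 kcal/mol: this step lies over the upper end of that span. A next step of this class computed alike: its barrier at B3LYP-D3(BJ)/def2-SVP plus the class's median, give or take 0.7 kcal/mol, is what to expect at B3LYP-D3(BJ)/def2-TZVP: it held in eight of ten or more of these steps. For this step the sum is 16.8 kcal/mol and the barrier at B3LYP-D3(BJ)/def2-TZVP 17.2 kcal/mol: 0.4 kcal/mol apart, within the allowance; that allowance is the span's longer side: a step can lie beyond the nearer end of the span and within the allowance; without the median added the miss is 1.8 kcal/mol; this step is itself among the 41 steps counted.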